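The forecaster's first thought on seeing `c1ccc(-c2cc[c:2]([N+:9]#[C-:3])cc2)cc1>>c1ccc(-c2cc[c:2]([C:3]#[N:9])cc2)cc1` was that the group on C2 would pivot. As drawn, from left to right, this step is a rearrangement of an isocyanide to a nitrile.

You can read the rest off the drawing. On the left, N9 is bound to the ring carbon C2 and carries C3 at its far end. On the right, C3 is bound to C2 and carries N9 at its far end. C2-C3 forms and C2-N9 breaks, and both rings of the biphenyl stay as drawn.

Now put yourself in the forecaster's place, with nothing but those drawings. What should happen at the atoms? The forecaster pictured C3 swinging toward C2 as N9 detached. It reasoned that the triple bond would stay essentially intact. It also reasoned that C2 would stay bonded to one of the two atoms at every moment.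

How high should the climb be? The forecaster argued that an aryl group should migrate somewhat better than an alkyl group. It thought that the pi system could interact with the bridging group. The distant phenyl ring was thought to add only slight extra delocalization. The forecaster concluded that the barrier should lie somewhat under that of a simple alkyl isocyanide.

What about the two bonds at the top of the climb? The forecaster expected C2-N9 to be stretched well beyond its starting length. It expected C2-C3 to be close to C2-N9 in length, with C3 and N9 roughly equidistant from C2. The forecaster reasoned that a nitrile should be more stable than an isocyanide, and that this should push the transition state toward the reactant side. It judged that the geometry would still keep the position central.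

Now you can open the calculation. What follows is electronic energy at ωB97M-V/def2-TZVP on geometries from B3LYP-D3(BJ)/def2-SVP in the gas phase wherever nothing else is named, with each barrier counted from the minimum at the reactant end of the path. The path has a single stage. The top of that path carries a single imaginary frequency of 390i cm-1.

How high is that top? The calculation puts the climb at a 37.2 kcal/mol barrier in electronic energy above the minimum at the reactant end of the path at ωB97M-V/def2-TZVP//B3LYP-D3(BJ)/def2-SVP in the gas phase. The blind forecast of 36.0 kcal/mol for the barrier in electronic energy above the minimum at the reactant end of the path at ωB97M-V/def2-TZVP//B3LYP-D3(BJ)/def2-SVP in the gas phase lies 1.2 kcal/mol under the calculated value and counts as a hit. Across the whole step you then have a reaction energy of -19.9 kcal/mol in electronic energy between the minima at the two ends of the path at ωB97M-V/def2-TZVP//B3LYP-D3(BJ)/def2-SVP in the gas phase.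

Turn to the breaking bond, which enters with C2-N9 measuring 1.38 Å at the reactant end of the path. Follow the stretch along the path and you come to C2-N9 measuring 1.79 Å at the transition state. The forecast of 1.85 Å for C2-N9 is 0.06 Å longer than the calculated value and counts as a hit.

Now the forming bond, and take its finished form as your yardstick: C2-C3 measuring 1.43 Å at the product end of the path. Step back along the path and the same bond shows C2-C3 measuring 1.63 Å at the transition state. The forecast of 1.80 Å for C2-C3 is 0.17 Å longer than the calculated value.

What is actually moving at the top of the climb? Of the stretching of the two forming and breaking bonds in the imaginary mode, C2-N9 makes up 83%.

Where does the charge sit along the way? Charges are IAO charges and bond orders are Wiberg bond orders in the IAO basis, at B3LYP-D3(BJ)/def2-SVP. On C2 the path opens with a charge of 0.08 e on C2 at the reactant end of the path, and then comes a charge of 0.09 e on C2 at the transition state. For N9 you can pair a charge of -0.10 e on N9 at the reactant end of the path with a charge of -0.17 e on N9 at the transition state. For C3 the pair is a charge of -0.08 e on C3 at the reactant end of the path and a charge of -0.07 e on C3 at the transition state.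

How far have the two bonds come? The optimised structure has a C2-C3 bond order of 0.70 and a C2-N9 bond order of 0.44. C2-C3 has made 63% of its change in bond order, and C2-N9 has made 60% of its change in bond order. On average the two forming and breaking bonds stand at 61% of their change in bond order, and the calculation assigns a synchronicity of 0.97 at the transition state.

And the look of the transition state? The blind forecast that the transition state would be central does not hold: this is a late transition state.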